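Put this step on the board and read it with me: `FC(F)(F)[C:4]#[N+:3][O-:2].CS[C:5]1=[CH:1]C(=O)C=CC1=O>>CS[C@:5]12C(=O)C=CC(=O)[C@H:1]1[C:4](C(F)(F)F)=[N:3][O:2]2`.

The forecaster reasoned that the trifluoromethyl group would make C4 strongly electrophilic and the whole dipole electron-poor. The step drawn here, read from left to right, is a 1,3-dipolar cycloaddition of a nitrile oxide to an alkene. Partner A is `[O-:2][N+:3]#[C:4]C(F)(F)F`, which bears O2, N3 and C4, and partner B is `CS[C:5]1=[CH:1]C(=O)C=CC1=O`, which bears C1 and C5.

Now look at the drawing for yourself. C4 carries the trifluoromethyl group, N3 lies between C4 and O2, and O2 is the terminal atom. In partner B, C1 carries a hydrogen, C5 carries the methylthio group, and the two are joined by a ring double bond. Which bonds must form? C4-C1 and O2-C5 are the two new bonds, C1-C5 drops to a single bond, and C4-N3 drops to a double bond. The product holds a new five-membered ring, fused to the six-membered ring of partner B.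

What did the forecaster make of partner B? The forecaster expected it to act as the nucleophilic partner through C1. It reasoned that the sulfur lone pair would donate into the ring double bond and raise the electron density at C1. The forecaster expected the same group to stabilize the partial positive charge building on C5 once C1 had begun to bond to C4. So the forecaster concluded that the carbon-carbon bond would run clearly in front of the carbon-oxygen bond at the transition state, and it guessed a length for each.

How high should the barrier be? The forecaster reasoned that two electron-poor partners would leave the frontier orbital gap not especially small. It thought the nitrile oxide small and reactive and the ring double bond highly polarized, and it guessed a figure for the barrier above the complex. Where should the saddle point sit? The forecaster pictured one bond partly formed and the other still long, and it concluded that the transition state would be central.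

Now open the calculation, and start with the new bonds. The optimised structure has a C4-C1 distance of 2.15 Å at the transition state. The forecast of 2.15 Å for C4-C1 is exactly the calculated value and counts as a hit. On the oxygen side you find an O2-C5 distance of 2.59 Å. The forecast of 2.45 Å for O2-C5 is 0.14 Å shorter than the calculated value and counts as a hit. For comparison, the finished ring has a C4-C1 distance of 1.51 Å at the product end of the path and an O2-C5 distance of 1.45 Å.

Turn now from distances to electrons. Bond orders are Wiberg bond orders in the IAO basis and charges are IAO charges, at B3LYP-D3(BJ)/def2-SVP. At the saddle point you read a bond order of 0.31 for C4-C1 at the transition state and a bond order of 0.12 for O2-C5. Where does that leave the two bonds on their way to the product? C4-C1 stands at 31% of its change in bond order, and O2-C5 stands at 13% of its change in bond order. The two forming bonds have made 22% of their change in bond order on average. The blind forecast that the transition state would be central does not hold: the saddle point is early.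

And the pair of new bonds? C4-C1 is further along than O2-C5 at the transition state, with a synchronicity of 0.60 at the transition state. Along the path C4-C1 changes before O2-C5, and the path runs in one stage. The bonds already present in the partners show a bond order of 2.08 for C4-N3 at the transition state, a bond order of 1.46 for C1-C5 and a bond order of 1.45 for O2-N3. How much charge crosses between the two molecules? Partner A has taken up 0.05 e of charge at the transition state, and partner B has given up 0.05 e of charge at the transition state.

That leaves the energies. What follows is free energy (harmonic, 1 M) at PBE0-D3(BJ)/def2-TZVP on geometries from B3LYP-D3(BJ)/def2-SVP in the gas phase, with each barrier counted from the complex of the two partners, wherever nothing else is named. Where does the step land? The calculation gives a -29.9 kcal/mol reaction energy between the minima at the two ends of the path, in free energy (harmonic, 1 M) at PBE0-D3(BJ)/def2-TZVP//B3LYP-D3(BJ)/def2-SVP in the gas phase. And the climb to the saddle point? The step has to pay a barrier that comes to 13.8 kcal/mol above the complex of the two partners, in free energy (harmonic, 1 M) at PBE0-D3(BJ)/def2-TZVP//B3LYP-D3(BJ)/def2-SVP in the gas phase. The blind forecast of 22.0 kcal/mol for the barrier in free energy (harmonic, 1 M) above the complex of the two partners at PBE0-D3(BJ)/def2-TZVP//B3LYP-D3(BJ)/def2-SVP in the gas phase lies 8.2 kcal/mol over the calculated value.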